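`[Cl:8][C:3][Cl:4].CC(C)(c1cc(F)cc(F)c1)[C:6]#[CH:7]>>CC(C)(c1cc(F)cc(F)c1)[C:6]1=[CH:7][C:3]1([Cl:8])[Cl:4]`

`[Cl:8][C:3][Cl:4].COC(=O)OC(C)(C)[C:6]#[CH:7]>>COC(=O)OC(C)(C)[C:6]1=[CH:7][C:3]1([Cl:8])[Cl:4]`

The pair shown is made of two reactions of a single class: each time, from left to right as drawn, an addition of a singlet carbene to an alkyne (a cyclopropene forms).

The 3,5-difluorophenyl member and the methoxycarbonyloxy member share the same carbene on the left-hand side: its carbon C3 carries the chlorine atoms Cl4 and Cl8 and nothing else. The second species on the left-hand side of each member is a terminal alkyne, with C6 and C7 joined by a triple bond and the hydrogen on C7. The right-hand side of each reaction is one molecule with a three-membered ring. The ring atoms are C3, C6 and C7. The right-hand side has two bonds that the left-hand side has not, C3-C7 and C3-C6. C7-C6, a triple bond on the left-hand side, is a double bond on the right-hand side, and no bond between labelled atoms is gone. C6 also bears a carbon with two methyl groups, and the third substituent of that carbon is the one group that is changed. In the 3,5-difluorophenyl member it is a 3,5-difluorophenyl ring, bound through a ring carbon; in the methoxycarbonyloxy member it is a methoxycarbonyloxy group, bound through an oxygen atom. On both sides of both reactions this group sits further off from the atoms whose bonds change: the dimethyl-bearing carbon stands between it and C6.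

In the solvent model no structure is relaxed again: reactants and products stand as optimised in the gas phase; both reaction energies are defined alike: the difference between the separate, relaxed molecules of the two sides, with the left-hand side subtracted; the reaction energies compared are electronic ones, from the single level B3LYP-D3(BJ)/def2-SVP; two reaction energies within 1.0 kcal/mol of each other are too close to call; otherwise the more negative one is named as the lower.

The 3,5-difluorophenyl member's reaction energy in the gas phase amounts to -74.3 kcal/mol, the methoxycarbonyloxy member's to -75.6 kcal/mol, so that the methoxycarbonyloxy member lies 1.3 kcal/mol lower.

The 3,5-difluorophenyl member has a reaction energy of -74.2 kcal/mol in a conductor-like polarizable continuum model of acetonitrile, the methoxycarbonyloxy member one of -74.5 kcal/mol, 0.3 kcal/mol from each other: no lower member is named.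

On paper, the methoxycarbonyloxy member's reaction forwards and the 3,5-difluorophenyl member's backwards add up to an exchange, whose energy is the methoxycarbonyloxy member's reaction energy less the 3,5-difluorophenyl member's.

The shifts from the gas phase to the conductor-like model of acetonitrile are +0.1 kcal/mol (the 3,5-difluorophenyl member) and +1.1 kcal/mol (the methoxycarbonyloxy member); the difference between the two changes by 1.0 kcal/mol, from -1.3 kcal/mol to -0.3 kcal/mol.

For 249 counted pairs from 147 reactions of the class, one reaction energy shifts by 0.4 kcal/mol and a pair's difference by 0.3 kcal/mol (median sizes); in eight pairs out of ten the difference changes by 0.8 kcal/mol at most; for the 101 pairs that can be ranked in the gas phase, the ranking in the conductor-like model of acetonitrile is the same in 77, reversed in none and too close to call in 24; this pair is one of the pairs counted for the class.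

If a pair is a new one of this class, the difference in the gas phase serves as the estimate in the conductor-like model of acetonitrile, to within 0.8 kcal/mol eight times out of ten; in 77 of the 101 ranked pairs the lower member stays the same; for a single reaction energy the median shift is 0.4 kcal/mol: above a difference's 0.3 kcal/mol, yet under twice that; the counts compare one setting with the other and give no verdict on the continuum model.

The rule, applied to this pair, misses by 1.0 kcal/mol, outside the 0.8 kcal/mol allowed; in the gas phase the lower reaction energy belongs to the methoxycarbonyloxy member; in the conductor-like model of acetonitrile the call is too close.

How often such an estimate holds was counted on some computed cases of the class; for further cases it may hold less often.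

On the same geometries the more reliable ωB97M-V/def2-TZVP gives gas-phase reaction energies of -68.1 kcal/mol for the 3,5-difluorophenyl member and -69.2 kcal/mol for the methoxycarbonyloxy member.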